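Take a look at today's step, which you read from left to right: `CC[C:3](=[O:1])/[CH:2]=[C:8](/C)[O:9][C:7](=O)c1ccccc1>>CC/[C:3]([O:1][C:7](=O)c1ccccc1)=[CH:2]/[C:8](C)=[O:9]`.

What strikes someone who has only this drawing? The forecaster reasoned that the two sides were almost the same molecule, differing only in whether the ethyl or the methyl group sat on the enol-ester carbon. It judged those two alkyl groups to be of almost identical electronic effect.

The step drawn here, read from left to right, is a 1,5-shift of an acyl group between the two oxygens of an enol ester of a 1,3-dicarbonyl compound. Follow the atoms in the drawing with me. On the left, C3 carries the ethyl group and a double bond to O1. C2 joins C3 to C8, and C8 carries the methyl group and O9, with the benzoyl carbon C7 on O9. On the right, C7 sits on O1: O1-C7 forms and O9-C7 breaks. C3-C2 rises to a double bond, and so does C8-O9; O1-C3 drops to a single bond, and so does C2-C8.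

With two sides this alike, the forecaster expected an essentially symmetric transition state, with O1-C7 and O9-C7 of almost the same length. Each bond should be well stretched beyond a normal carbon-oxygen single bond, yet it should stay far from dissociated. The forecaster expected O9-C7 to be a touch shorter, because the leaving oxygen should still carry more of the charge. And the height of the barrier? The forecaster judged that the phenyl ring on C7 would offer only mild stabilization, and that it would neither strongly lower nor raise the barrier. The forecaster reasoned that the cyclic arrangement should be favourable, and that the delocalized chain from O1 to O9 should take up the shift of charge smoothly. The forecaster inferred a figure for the barrier from all this, and it concluded that the transition state would be central.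

Now the calculation. The optimised saddle point has a single imaginary frequency of 380i cm-1. Follow the bond that leaves. You begin with O9-C7 measuring 1.38 Å at the reactant end of the path, and the saddle point shows O9-C7 measuring 1.73 Å at the transition state. The forecast of 1.92 Å for O9-C7 is 0.19 Å longer than the calculated value. And the bond on the other side? It ends as O1-C7 measuring 1.38 Å at the product end of the path, and the saddle point shows O1-C7 measuring 1.73 Å at the transition state. The forecast of 1.95 Å for O1-C7 is 0.22 Å longer than the calculated value. Set the two side by side: O1-C7 at the transition state, 1.73 Å, and O9-C7, 1.73 Å, are about the same.

How high is the climb to this point? Unless something else is named, an energy here is an electronic energy with zero-point energy at ωB97M-V/def2-TZVP on geometries from B3LYP-D3(BJ)/def2-SVP in the gas phase, and a barrier is counted from the reactant at its lowest located minimum. For the step as a whole, you have a reaction energy of 0.5 kcal/mol in electronic energy with zero-point energy between the separate, relaxed molecules of the two sides at ωB97M-V/def2-TZVP//B3LYP-D3(BJ)/def2-SVP in the gas phase. Now the barrier itself. On the geometries optimised at B3LYP-D3(BJ)/def2-SVP, the saddle point's and those of the minima on both sides, the barrier in electronic energy with zero-point energy above the reactant at its lowest located minimum in the gas phase comes to 14.7 kcal/mol at B3LYP-D3(BJ)/def2-SVP, 14.4 kcal/mol at B3LYP-D3(BJ)/def2-TZVP, 18.0 kcal/mol at M06-2X/6-31G(d), 16.1 kcal/mol at ωB97X-D/6-311+G(d,p) and 15.7 kcal/mol at ωB97M-V/def2-TZVP. The blind forecast of 26.0 kcal/mol for the barrier in electronic energy with zero-point energy above the reactant at its lowest located minimum at ωB97M-V/def2-TZVP//B3LYP-D3(BJ)/def2-SVP in the gas phase lies 10.3 kcal/mol over the calculated value. What does a continuum medium do? Take acetonitrile: going from the gas phase to the SMD (solvation model based on density) continuum model of acetonitrile at B3LYP-D3(BJ)/def2-SVP, in electronic energy, moves the barrier, counted from the reactant at its lowest located minimum, by 0.1 kcal/mol, which counts as about the same. Take toluene: going from the gas phase to the SMD (solvation model based on density) continuum model of toluene at B3LYP-D3(BJ)/def2-SVP, in electronic energy, moves the barrier, counted from the reactant at its lowest located minimum, by 0.0 kcal/mol, which counts as about the same.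

Back to the saddle point. By bond order is meant the Wiberg bond order in the IAO basis, by charge the IAO charge, at B3LYP-D3(BJ)/def2-SVP. How far have the two bonds come? The saddle point has O1-C7 with a bond order of 0.49 at the transition state and O9-C7 with a bond order of 0.49. O1-C7 has made 49% of its change in bond order, and O9-C7 has made 51% of its change in bond order. On average the two forming and breaking bonds stand at 50% of their change in bond order. At the transition state, O9-C7 and O1-C7 are about equally far along, and along the path O9-C7 and O1-C7 change together. On the carbon-carbon side you find C3-C2 with a bond order of 1.36 at the transition state and C2-C8 with a bond order of 1.35. On the carbon-oxygen side you find C8-O9 with a bond order of 1.39 and O1-C3 with a bond order of 1.39. Of the stretching of the two forming and breaking bonds in the imaginary mode, O1-C7 makes up 50%, and of the stretching of the two forming and breaking bonds in the imaginary mode, O9-C7 makes up 50%. The path has a single stage. As to the look of the saddle point, the blind forecast that the transition state would be central holds: this is a central transition state.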